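Which bonds have to be made and broken in `O=C1CC[N+:7](=[CH2:9])[N-:8]1.CO[C:4](C)=[CH2:1]>>CO[C@@:4]1(C)[N:8]2C(=O)CC[N:7]2[CH2:9][CH2:1]1`? C9-C1 forms and N8-C4 forms, so you are making two new bonds. Nothing is lost outright as drawn: C9-N7 drops to a single bond, and C1-C4 drops to a single bond. As drawn, from left to right, this step is a 1,3-dipolar cycloaddition of an azomethine imine to an alkene.

Now read the partners. In `[CH2:9]=[N+:7]1CCC(=O)[N-:8]1` a five-membered ring holds N7 and N8 side by side. N7 carries the formal plus charge and the methylene end C9, and N8 carries the formal minus charge and is bonded to the carbonyl carbon. In `[CH2:1]=[C:4](C)OC` C4 bears a methoxy group and a methyl group, and C1 is the methylene end. What comes out, `CO[C@:4]1(C)[CH2:1][CH2:9][N:7]2CCC(=O)[N:8]21`, has a second five-membered ring, made of N7, C9, C1, C4 and N8, which shares N7 and N8 with the first ring.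

The saddle point and the minima on both sides were optimised at B3LYP-D3(BJ)/def2-SVP in the gas phase, and the saddle point has the exo shape, with methyl as the reference group. Every other level you meet today is a single point on those geometries. So what is open? How high is the barrier on these structures, and how far does that number differ from level to level?

One convention for all that comes: energies are given in electronic energy at B3LYP-D3(BJ)/def2-SVP in the gas phase and a barrier is counted from the separated molecules, unless something else is named. Start with the level of the geometry, where the calculation gives a 3.4 kcal/mol barrier at B3LYP-D3(BJ)/def2-SVP in the gas phase, in electronic energy, above the separated molecules. For the step as a whole you have a -41.2 kcal/mol reaction energy at B3LYP-D3(BJ)/def2-SVP in the gas phase, in electronic energy, between the separate, relaxed molecules of the two sides.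

Keep the basis set and change the method: what do you get at B3LYP/def2-SVP? You get a 13.4 kcal/mol barrier at B3LYP/def2-SVP//B3LYP-D3(BJ)/def2-SVP in the gas phase, in electronic energy, above the separated molecules. Beside it stands a -32.6 kcal/mol reaction energy at B3LYP/def2-SVP//B3LYP-D3(BJ)/def2-SVP in the gas phase, in electronic energy, between the separate, relaxed molecules of the two sides. Going from B3LYP-D3(BJ)/def2-SVP to B3LYP/def2-SVP//B3LYP-D3(BJ)/def2-SVP, in electronic energy in the gas phase, raises the barrier, counted from the separated molecules, by 10.0 kcal/mol.

And if only the basis set changes, as in B3LYP-D3(BJ)/6-31G(d)? Here you find a 3.0 kcal/mol barrier at B3LYP-D3(BJ)/6-31G(d)//B3LYP-D3(BJ)/def2-SVP in the gas phase, in electronic energy, above the separated molecules. The step as a whole comes with a -40.6 kcal/mol reaction energy at B3LYP-D3(BJ)/6-31G(d)//B3LYP-D3(BJ)/def2-SVP in the gas phase, in electronic energy, between the separate, relaxed molecules of the two sides. Going from B3LYP-D3(BJ)/def2-SVP to B3LYP-D3(BJ)/6-31G(d)//B3LYP-D3(BJ)/def2-SVP, in electronic energy in the gas phase, moves the barrier, counted from the separated molecules, by 0.4 kcal/mol: the two values count as about the same.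

A different functional and a different basis set come together in PBE0-D3(BJ)/def2-TZVP. What does the saddle point cost there? The answer is an 8.1 kcal/mol barrier at PBE0-D3(BJ)/def2-TZVP//B3LYP-D3(BJ)/def2-SVP in the gas phase, in electronic energy, above the separated molecules. The two sides of the step stand apart by a -41.4 kcal/mol reaction energy at PBE0-D3(BJ)/def2-TZVP//B3LYP-D3(BJ)/def2-SVP in the gas phase, in electronic energy, between the separate, relaxed molecules of the two sides. Going from B3LYP-D3(BJ)/def2-SVP to PBE0-D3(BJ)/def2-TZVP//B3LYP-D3(BJ)/def2-SVP, in electronic energy in the gas phase, raises the barrier, counted from the separated molecules, by 4.7 kcal/mol.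

That leaves ωB97X-D/def2-TZVP, with that same basis set and another functional. Your barrier now is an 11.3 kcal/mol barrier at ωB97X-D/def2-TZVP//B3LYP-D3(BJ)/def2-SVP in the gas phase, in electronic energy, above the separated molecules. For the whole step you write down a -40.7 kcal/mol reaction energy at ωB97X-D/def2-TZVP//B3LYP-D3(BJ)/def2-SVP in the gas phase, in electronic energy, between the separate, relaxed molecules of the two sides. Going from B3LYP-D3(BJ)/def2-SVP to ωB97X-D/def2-TZVP//B3LYP-D3(BJ)/def2-SVP, in electronic energy in the gas phase, raises the barrier, counted from the separated molecules, by 7.9 kcal/mol.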